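On the left of `COC(=O)O[C:7](/[CH:6]=[N:8]/C)=[N+:1]=[N-:4]>>COC(=O)O[c:7]1[cH:6][n:8](C)[n:4][n:1]1`, C7 carries the diazo unit and the oxygen of a methyl carbonate group. Its neighbour C6 bears one hydrogen and is double-bonded to the imine nitrogen N8, which carries a methyl group. The diazo unit runs from N1, bound to C7, out to the terminal N4. The step drawn here, read from left to right, is a ring closure of an alpha-diazoimine to a 1,2,3-triazole. N8-N4 is the new bond. The drawn product has a five-membered ring of three nitrogen atoms and two carbon atoms.

From these structures, the forecaster pictured the lone pair on N8 attacking N4 once the chain had folded to bring them close. The forecaster reasoned that this arrangement and the bending of the nearly linear diazo unit would cost energy. It thought an intramolecular closure between atoms already close in a conjugated chain would limit that cost. The forecaster expected the step to run downhill, and it reasoned that turning a high-energy diazo function into a stable nitrogen ring would pay for this. It thought the carbonate oxygen would stabilise the open form, and that this would raise the barrier slightly and reduce the energy released slightly.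

For all that follows, energies are given in electronic energy at ωB97M-V/def2-TZVP//B3LYP-D3(BJ)/def2-SVP in the gas phase, unless something else is named, and a barrier is counted from the reactant at its lowest located minimum.

How high is the climb to the closure? The calculation arrives at an 8.0 kcal/mol barrier in electronic energy above the reactant at its lowest located minimum at ωB97M-V/def2-TZVP//B3LYP-D3(BJ)/def2-SVP in the gas phase. The blind forecast of 12.0 kcal/mol for the barrier in electronic energy above the reactant at its lowest located minimum at ωB97M-V/def2-TZVP//B3LYP-D3(BJ)/def2-SVP in the gas phase was 4.0 kcal/mol too high.

The barrier in electronic energy above the reactant at its lowest located minimum in the gas phase, always with the saddle point and the minima on both sides as optimised at B3LYP-D3(BJ)/def2-SVP, comes to 6.1 kcal/mol at B3LYP-D3(BJ)/def2-SVP, 6.5 kcal/mol at B3LYP/6-31G(d), 7.3 kcal/mol at B3LYP-D3(BJ)/def2-TZVP, 9.2 kcal/mol at M06-2X/6-311+G(d,p) and 8.0 kcal/mol at ωB97M-V/def2-TZVP. Taking the shifts one at a time, set against B3LYP-D3(BJ)/def2-SVP, B3LYP/6-31G(d)//B3LYP-D3(BJ)/def2-SVP moves the barrier, counted from the reactant at its lowest located minimum, by 0.4 kcal/mol, which counts as about the same, both in electronic energy in the gas phase. Set against B3LYP-D3(BJ)/def2-SVP, B3LYP-D3(BJ)/def2-TZVP//B3LYP-D3(BJ)/def2-SVP raises the barrier, counted from the reactant at its lowest located minimum, by 1.2 kcal/mol, both in electronic energy in the gas phase. A third comparison completes the set: set against B3LYP-D3(BJ)/def2-SVP, M06-2X/6-311+G(d,p)//B3LYP-D3(BJ)/def2-SVP raises the barrier, counted from the reactant at its lowest located minimum, by 3.1 kcal/mol, both in electronic energy in the gas phase.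

The step ends at the ring `COC(=O)Oc1cn(C)nn1`. The path has a reaction energy of -31.0 kcal/mol in electronic energy between the minima at the two ends of the path at B3LYP-D3(BJ)/def2-SVP in the gas phase. The calculation also yields a reaction energy of -35.1 kcal/mol in electronic energy between the minima at the two ends of the path at ωB97M-V/def2-TZVP//B3LYP-D3(BJ)/def2-SVP in the gas phase. The step shows a reaction energy of -35.1 kcal/mol in electronic energy between the separate, relaxed molecules of the two sides at ωB97M-V/def2-TZVP//B3LYP-D3(BJ)/def2-SVP in the gas phase. The blind forecast of -27.0 kcal/mol for the reaction energy in electronic energy between the separate, relaxed molecules of the two sides at ωB97M-V/def2-TZVP//B3LYP-D3(BJ)/def2-SVP in the gas phase was 8.1 kcal/mol too high.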